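`CO[B:1](OC)[CH2:4][C:3]#[C:6]C(F)F.FC(F)(F)[CH:7]=[O:8]`

C6-C7 and B1-O8 are the bonds to be made, and C4-B1 is the bond to be broken, in `CO[B:1](OC)[CH2:4][C:3]#[C:6]C(F)F.FC(F)(F)[CH:7]=[O:8]>>CO[B:1](OC)[O:8][C@H:7](C(F)(F)F)[C:6](C(F)F)=[C:3]=[CH2:4]`. The step drawn here, read from left to right, is a propargylboration of an aldehyde, in which the far end of the triple bond takes the carbonyl carbon over a ring of six. Partner A is `CO[B:1]([CH2:4][C:3]#[C:6]C(F)F)OC`, which bears B1, C3, C4 and C6, and partner B is `[O:8]=[CH:7]C(F)(F)F`, which bears C7 and O8. Besides the methylene carbon C4, boron B1 carries two methoxy groups. C4 is joined to C3, C3 is joined to C6 by the triple bond, and C6 bears the difluoromethyl group. In partner B, the carbonyl carbon C7 carries a hydrogen and the trifluoromethyl group, and it is double-bonded to O8. Boron leaves the methylene carbon and ends on the carbonyl oxygen. The drawn product also has other bonds changed: C3-C4 rises to a double bond, C6-C3 turns from a triple into a double bond, and O8-C7 drops to a single bond.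

Do these changes run as one event, or does the path divide into stages? Along the path the bonds change in one stage. Along the path C6-C7 and C4-B1 change together. The reacting atoms B1, C4, C3, C6, C7 and O8 form a ring of six at the transition state. How long are the three bonds there? The saddle point shows 2.37 Å for C6-C7 and 1.64 Å for B1-O8 and 1.72 Å for C4-B1 at the transition state. Against these stand C4-B1 at 1.60 Å at the reactant end of the path, C6-C7 at 1.52 Å at the product end of the path and B1-O8 at 1.38 Å. By bond order is meant the Wiberg bond order in the IAO basis, by charge the IAO charge. Measured in this way, how far has each bond come? B1-O8 stands at 53% of its change in bond order at the transition state, while C6-C7 stands at 22% of its change in bond order. C4-B1 stands at 24% of its change in bond order. The other bonds of the ring show a bond order of 2.47 for C6-C3, a bond order of 1.23 for C3-C4 and a bond order of 1.54 for O8-C7. Where between reactant and product does the saddle point lie? On average the three forming and breaking bonds stand at 33% of their change in bond order, and the transition state is early.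

Which partner gives electrons? For the frontier orbitals, the gap from the HOMO of partner A to the LUMO of partner B at B3LYP-D3(BJ)/def2-SVP, 5.1 eV, is smaller than the gap from the HOMO of partner B to the LUMO of partner A at B3LYP-D3(BJ)/def2-SVP, 8.8 eV. For the charges at the saddle point, partner A has taken up 0.06 e of charge at the transition state, and partner B has given up 0.06 e of charge at the transition state.

What does it cost to bend each partner into shape, and how high is the barrier? What follows is electronic energy at B3LYP-D3(BJ)/def2-SVP in the gas phase, with each barrier counted from the separated molecules, wherever nothing else is named. The electronic distortion energy of partner A at B3LYP-D3(BJ)/def2-SVP in the gas phase, 30.7 kcal/mol, is larger than that of partner B, 6.7 kcal/mol. For the whole step, the 30.7 kcal/mol of electronic energy to distort partner A, the 6.7 kcal/mol of electronic energy to distort partner B and the electronic interaction energy of -35.6 kcal/mol between them add up to the barrier of 1.8 kcal/mol in electronic energy above the separated molecules at B3LYP-D3(BJ)/def2-SVP in the gas phase. One set of structures, the saddle point and the minima on both sides as optimised at B3LYP-D3(BJ)/def2-SVP, gives a barrier in electronic energy above the separated molecules in the gas phase of 1.8 kcal/mol at B3LYP-D3(BJ)/def2-SVP, 8.7 kcal/mol at B3LYP-D3(BJ)/def2-TZVP, 5.7 kcal/mol at ωB97X-D/def2-SVP and 11.5 kcal/mol at ωB97X-D/def2-TZVP. Going from the gas phase to the SMD (solvation model based on density) continuum model of acetonitrile at B3LYP-D3(BJ)/def2-SVP, in electronic energy, raises the barrier, counted from the separated molecules, by 2.5 kcal/mol. The partners also form a complex, and the step from there has a barrier of 12.1 kcal/mol at B3LYP-D3(BJ)/def2-SVP in the gas phase, in electronic energy, above the complex of the two partners. Counted from the complex of the two partners the barrier in electronic energy at B3LYP-D3(BJ)/def2-SVP in the gas phase is 10.3 kcal/mol higher than counted from the separated molecules. Keep basis-set superposition in mind: with a double-zeta basis, partners that sit close use each other's basis functions, so the complex and the saddle point both come out a few kcal/mol too low relative to the separated molecules. Where does the step end? It closes with a -58.9 kcal/mol reaction energy at B3LYP-D3(BJ)/def2-SVP in the gas phase, in electronic energy, between the separate, relaxed molecules of the two sides.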